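Read `CC(C)(C)[C:9]([N:4](C)[SiH3:8])=[O:7]>>CC(C)(C)/[C:9](=[N:4]\C)[O:7][SiH3:8]` for the bonds to be made and broken: Si8-O7 has to form and Si8-N4 has to break. The step drawn here, read from left to right, is a 1,3-shift of a silyl group from nitrogen to oxygen.

The starting material, `C[N:4]([SiH3:8])[C:9](=[O:7])C(C)(C)C`, is a tertiary amide. Its nitrogen, N4, carries three groups: a methyl group, the silyl group through Si8, and the carbonyl carbon C9. Si8 bears three hydrogens, and its fourth bond goes to N4. C9 holds O7 by a double bond, N4 by a single bond, and a tert-butyl group through that group's quaternary carbon. O7 is bonded to C9 alone. None of the reacting atoms N4, O7 and C9 bears a hydrogen, and the three hydrogens on Si8 stay on silicon through the step. Reactant and product are isomers, both open-chain: one molecule reorganises itself, with no second partner drawn on either side.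

Beside the silicon bonds, two bonds of the central unit change as drawn. N4-C9 rises to a double bond, and C9-O7 drops to a single bond. The methyl group on N4 and the tert-butyl group on C9 stay attached to those atoms. The four bonds that change join four atoms: Si8, N4, C9 and O7.

The product, `C/[N:4]=[C:9](/[O:7][SiH3:8])C(C)(C)C`, is a silyl imidate. New in it are the Si8-O7 bond and the N4-C9 double bond: N4 now bears the methyl group and C9, and O7 links C9 to Si8.

Gas phase, electronic energies, barriers from the reactant at its lowest located minimum; the geometries come from B3LYP-D3(BJ)/def2-SVP. 10.0 kcal/mol at B3LYP/def2-SVP, 11.0 kcal/mol at B3LYP-D3(BJ)/def2-SVP: this step's barrier moves by +1.0 kcal/mol between the two. That move has a median of +1.0 kcal/mol in its class (105 steps computed alike) and runs from +0.5 kcal/mol to +1.4 kcal/mol in eight of ten: this step lies inside that span. What to allow for on a next step of this class computed alike: 0.5 kcal/mol around the barrier at B3LYP/def2-SVP with the class's median added, as in eight of ten or more of these steps. For this step too the sum came within the allowance: 11.0 kcal/mol, 0.0 kcal/mol from its barrier at B3LYP-D3(BJ)/def2-SVP; without the median added the miss is 1.0 kcal/mol; this step is one of the 105 steps counted.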